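The forecaster could see the structures, the bonds that change, the level and the medium, and it could see no number of the calculation. The step as drawn is `CC(C)C[C:2](=[CH2:9])[CH2:4][O:6][C:7](C(F)(F)F)=[NH:1]>>CC(C)C[C:2]([CH2:9][NH:1][C:7](C(F)(F)F)=[O:6])=[CH2:4]`.

What does the drawing settle? On the left, N1 carries a hydrogen and is double-bonded to C7. C7 bears the trifluoromethyl group and is joined to O6, O6 is joined to C4, and C4 is joined to C2. C2 carries the isobutyl group and is double-bonded to C9. On the right, N1-C9 has formed and O6-C4 has broken. C7-O6 rises to a double bond and N1-C7 drops to a single bond, while C4-C2 rises to a double bond and C2-C9 drops to a single bond. The atoms N1, C7, O6, C4, C2 and C9 are the six reacting atoms.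

As drawn, from left to right, this step is a [3,3]-sigmatropic rearrangement of an allylic imidate to an amide (the Overman type).

What could be reasoned from this alone? The forecaster expected the trifluoromethyl group to make N1 less nucleophilic and to weaken the carbon-oxygen bond, with a small net effect on the barrier. The isobutyl group was thought to ease the barrier slightly, because it should stabilise partial positive character on the allyl fragment as the carbon-oxygen bond loosens. With no acid and no metal present, the forecaster judged that the barrier would be purely thermal.

What of the geometry? The forecaster expected O6-C4 to be stretched and N1-C9 to be slightly longer, since N1 would be approaching a carbon still largely part of an alkene. The forecaster argued that the driving force from imidate to amide would pull the transition state toward the reactant, and that pericyclic steps of this kind would stay fairly synchronous. It concluded that both distances would lie roughly midway between bonded and separated values, and that the position would therefore be central.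

Now the calculation, and the saddle point itself. There the six reacting atoms lie in a chair, roughly as in the chair form of cyclohexane.

How stretched is the breaking bond? The path opens with an O6-C4 distance of 1.44 Å at the reactant end of the path, and the optimised saddle point has an O6-C4 distance of 2.01 Å at the transition state. The forecast of 2.05 Å for O6-C4 was 0.04 Å too long, which counts as a hit.

And the forming bond? The path closes with an N1-C9 distance of 1.45 Å at the product end of the path, and the computed saddle point has an N1-C9 distance of 2.21 Å at the transition state. The forecast of 2.12 Å for N1-C9 was 0.09 Å too short, which counts as a hit.

How far has each bond come? Here bond orders are Wiberg bond orders in the IAO basis and charges are IAO charges, at B3LYP-D3(BJ)/def2-SVP. The saddle point carries O6-C4 with a bond order of 0.36 at the transition state and N1-C9 with a bond order of 0.31. Around C7 stand C7-O6 with a bond order of 1.40 and N1-C7 with a bond order of 1.54. Around C2 stand C4-C2 with a bond order of 1.40 and C2-C9 with a bond order of 1.48. O6-C4 has made 60% of its change in bond order, and N1-C9 has made 31% of its change in bond order. Along the path O6-C4 changes before N1-C9, and the calculation assigns a synchronicity of 0.68 at the transition state. By these measures the step is less synchronous than the forecaster expected. The path has a single stage. The two forming and breaking bonds have made 46% of their change in bond order on average at the transition state. The blind forecast that the transition state would be central holds: the saddle point is central.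

What do the charges at the ends of the changing bonds do? The calculation sets a charge of -0.33 e on O6 at the reactant end of the path beside a charge of -0.43 e on O6 at the transition state. At the other end of the ring stand a charge of -0.30 e on C9 at the reactant end of the path and a charge of -0.16 e on C9 at the transition state.

What remains is the energy. In what follows, unless something else is named, an energy here is an electronic energy at ωB97M-V/def2-TZVP on geometries from B3LYP-D3(BJ)/def2-SVP in the gas phase and a barrier is counted from the reactant at its lowest located minimum. The calculation assigns the step a -17.5 kcal/mol reaction energy at ωB97M-V/def2-TZVP//B3LYP-D3(BJ)/def2-SVP in the gas phase, in electronic energy, between the reactant and the product, each at its lowest located minimum. Computed for the climb to the saddle point is a barrier of 38.2 kcal/mol at ωB97M-V/def2-TZVP//B3LYP-D3(BJ)/def2-SVP in the gas phase, in electronic energy, above the reactant at its lowest located minimum. The blind forecast of 27.0 kcal/mol for the barrier in electronic energy above the reactant at its lowest located minimum at ωB97M-V/def2-TZVP//B3LYP-D3(BJ)/def2-SVP in the gas phase was 11.2 kcal/mol too low.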